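One first thought on seeing the structures would go to the acetyl group, and to what it should do to the carbon that bears it. The structures are these: `C/[N+:8]([CH2-:6])=[CH:4]/[C:1](C)=[O:3].C[C:2]#[C:7]c1ncco1>>C[N:8]1[CH2:6][C:2](C)=[C:7](c2ncco2)[C@@H:4]1[C:1](C)=[O:3]`. As drawn, from left to right, this step is a 1,3-dipolar cycloaddition of an azomethine ylide to an alkyne. Partner A is `[CH2-:6]/[N+:8](C)=[CH:4]\[C:1](C)=[O:3]`, which bears C1, O3, C4, C6 and N8, and partner B is `C[C:2]#[C:7]c1ncco1`, which bears C2 and C7.

What can be read off the drawing? In partner A, N8 stands between C4 and C6 and carries a methyl group. C6 is a methylene end with a formal negative charge, N8 has a formal positive charge, and C4 bears the acetyl group, whose carbonyl is C1-O3. In partner B, C2 and C7 are the two ends of a triple bond; C2 bears a methyl group and C7 an oxazole ring. The new bonds are C4-C7 and C6-C2. The product holds a five-membered ring with one nitrogen atom.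

What should a reader of structures make of this? The forecaster reasoned that the acetyl group would draw electron density away from C4. It concluded that the unsubstituted C6 should be the more nucleophilic end of partner A. The forecaster argued that the oxazole ring would make C2 the more electrophilic carbon of partner B. The main orbital match should then pair C6 with C2. The forecaster expected C6-C2 to be the shorter of the two forming bonds and C4-C7 the longer. It pictured both still well beyond bonding distance, and it expected an early transition state. The forecaster reasoned that the acetyl group would stabilise partner A and raise the barrier somewhat above that of a bare ylide. It expected the oxazole ring to offer only modest activation of partner B.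

Those are expectations; what does the calculation say? The first thing to establish is whether a single saddle point separates the two ends. The path runs in one stage.

The next question is how far apart the reacting carbons stand at the saddle point. The optimised structure has C4-C7 measuring 2.49 Å at the transition state. The forecast of 2.45 Å for C4-C7 is 0.04 Å shorter than the calculated value and counts as a hit. The second distance needs the same check. The computed geometry has C6-C2 measuring 2.37 Å. The forecast of 2.20 Å for C6-C2 is 0.17 Å shorter than the calculated value. Side by side, C4-C7 at the transition state, 2.49 Å, is longer than C6-C2, 2.37 Å. A distance means little on its own, and a yardstick is needed. The path ends with C4-C7 measuring 1.51 Å at the product end of the path and C6-C2 measuring 1.52 Å.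

Length is one measure of how far a bond has come, and a second is needed. By bond order is meant the Wiberg bond order in the IAO basis, by charge the IAO charge, at B3LYP-D3(BJ)/def2-SVP. The saddle point has C4-C7 with a bond order of 0.18 at the transition state and C6-C2 with a bond order of 0.25. What of the bonds already present in the two molecules? The same geometry has C7-C2 with a bond order of 2.43, C6-N8 with a bond order of 1.39 and C1-O3 with a bond order of 1.70. How much of the way has each forming bond covered? C4-C7 has covered 19% of the way to its product bond order, and C6-C2 has covered 24% of the way to its product bond order. On average the two forming bonds stand at 22% of their change in bond order, and the calculation gives a synchronicity of 0.87 at the transition state. The blind forecast that the transition state would be early holds: this is an early transition state.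

One more quantity can be asked for here: how much charge has passed between the two molecules? Partner A has given up 0.14 e of charge at the transition state, and partner B has taken up 0.14 e of charge at the transition state.

The energies remain, and they need a stated convention. The level is ωB97M-V/def2-TZVP//B3LYP-D3(BJ)/def2-SVP in the gas phase, the energies are given in electronic energy and a barrier is counted from the complex of the two partners, unless something else is named. What does the whole step amount to? It comes with a -63.3 kcal/mol reaction energy between the minima at the two ends of the path, in electronic energy at ωB97M-V/def2-TZVP//B3LYP-D3(BJ)/def2-SVP in the gas phase.

Does a surrounding medium move the climb? At B3LYP-D3(BJ)/def2-SVP, in electronic energy, the SMD (solvation model based on density) continuum model of acetonitrile in place of the gas phase moves the barrier, counted from the complex of the two partners, by 1.0 kcal/mol: the two values count as about the same. At B3LYP-D3(BJ)/def2-SVP, in electronic energy, the SMD (solvation model based on density) continuum model of toluene in place of the gas phase moves the barrier, counted from the complex of the two partners, by 0.5 kcal/mol: the two values count as about the same.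

And how much does the height depend on the method? The barrier in electronic energy above the complex of the two partners in the gas phase, always with the saddle point and the minima on both sides as optimised at B3LYP-D3(BJ)/def2-SVP, comes to 13.1 kcal/mol at B3LYP-D3(BJ)/def2-SVP, 15.2 kcal/mol at B3LYP/6-31G(d), 13.7 kcal/mol at B3LYP-D3(BJ)/def2-TZVP, 11.6 kcal/mol at PBE0-D3(BJ)/def2-SVP and 13.5 kcal/mol at ωB97M-V/def2-TZVP. The blind forecast of 14.0 kcal/mol for the barrier in electronic energy above the complex of the two partners at ωB97M-V/def2-TZVP//B3LYP-D3(BJ)/def2-SVP in the gas phase lies 0.5 kcal/mol over the calculated value and counts as a hit.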